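`[N-:6]=[N+:2]=[O:4].c1ccc(C[C:1]#[CH:7])nc1`

Five atoms, O4, N2, N6, C7 and C1, make up the ring in which the bonds change at the saddle point of `[N-:6]=[N+:2]=[O:4].c1ccc(C[C:1]#[CH:7])nc1>>c1ccc(C[c:1]2[o:4][n:2][n:6][cH:7]2)nc1`. The step drawn here, read from left to right, is a 1,3-dipolar cycloaddition of nitrous oxide to an alkyne. One reactant, `[N-:6]=[N+:2]=[O:4]`, is a chain of three atoms: N2 stands in the middle and carries the formal positive charge, N6 at one end carries the formal negative charge, and O4 at the other end is uncharged. The other reactant, `c1ccc(C[C:1]#[CH:7])nc1`, holds a carbon-carbon triple bond, C1-C7, at the end of its chain. C7 carries one hydrogen. C1 carries a methylene group, and that group joins the triple bond to a pyridine ring at the carbon next to the ring nitrogen. Two bonds form between the ends of the three-atom chain and the ends of the triple bond: O4-C1, at the carbon with the methylene group, and N6-C7, at the carbon with the hydrogen. The product, `c1ccc(C[c:1]2[cH:7][n:6][n:2][o:4]2)nc1`, holds a new uncharged ring closed by these two bonds, and C1-C7 is now one of its ring bonds. The class here is one where two molecules meet at the saddle point; the barriers stand above the separated molecules, and B3LYP-D3(BJ)/def2-SVP, gas phase, supplied energies, geometries and harmonic frequencies. Zero-point energy is what a molecule's vibrations keep at absolute zero; a barrier takes in its change from starting point to saddle point. The electronic barrier of this step, 23.4 kcal/mol, becomes 23.9 kcal/mol with zero-point energy: the correction amounts to +0.5 kcal/mol. Over 119 counted steps of the class: a median correction of +0.6 kcal/mol, +0.5 kcal/mol to +0.7 kcal/mol for four in five; this step's correction lies at the lower end of that range. A margin of 0.1 kcal/mol around the electronic barrier plus 0.6 kcal/mol took in at least four in five of these steps: keep it for a further step. Tried on this step: 23.4 kcal/mol and 0.6 kcal/mol add up to 24.0 kcal/mol; the calculation gives 23.9 kcal/mol: 0.1 kcal/mol off, inside the margin.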